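Start where nothing has changed yet, and ask only what the drawings allow. One partner is the ynamine `C[C:2]#[C:8][NH2:7]`, the other the enamine `C/[CH:6]=[CH:9]/N`. In the first, C2 carries a methyl group and is triply bonded to C8, and C8 carries the amino nitrogen N7. In the second, C6 bears a methyl group and C9 an amino group, and a double bond joins these two carbons.

The product is `C[C:2]1([C-:8]=[NH2+:7])[CH:9](N)[CH:6]1C`. What has to happen can be read from it. C2 is now bonded to both carbons of the former alkene, so a three-membered ring of C2, C6 and C9 exists. Two bonds form: C9-C2 forms and C6-C2 forms. C9-C6 drops to a single bond. Outside the ring, C8 is drawn with a negative formal charge and N7 with a positive one. N7-C8 rises to a double bond, and C8-C2 drops to a single bond.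

That much is bookkeeping. What remains open? One carbon atom takes on two new bonds: do they close in step, or one after the other, and if so which one leads? Where on the path does the energy reach its top, and how high is that top? And what do the two new bonds look like at the end of the stretch in which the bonds change?

Any answer needs conventions stated beforehand. For the energies, the level is B3LYP-D3(BJ)/def2-SVP in the gas phase and the energies are given in electronic energy, unless something else is named; a barrier is counted from the complex of the two partners. For the electronic measures, the bond orders are of Wiberg's kind, in the IAO basis and the charges are IAO charges.

Now walk along the path. The thing to look at is C2 and its two distances to the alkene carbons, taken at a point on the way up: at 23% of the stretch of the path in which the bonds change the electronic energy at B3LYP-D3(BJ)/def2-SVP in the gas phase is 32.6 kcal/mol above the complex of the two partners, with C9-C2 at 2.04 Å (bond order 0.28), C6-C2 at 2.59 Å (0.06).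

A single point is a snapshot and settles no sequence. What does the whole path say about the sequence? In the calculation, along the path C9-C2 changes before C6-C2.

Next comes the location of the top. Following the energy further, one finds that the transition state comes at 38% of the stretch of the path in which the bonds change. The height there is a barrier in electronic energy above the complex of the two partners at B3LYP-D3(BJ)/def2-SVP in the gas phase that comes to 36.2 kcal/mol. A sceptic asks whether a second functional on the same geometry tells of the same height; the single-point energy yields a barrier in electronic energy above the complex of the two partners at ωB97M-V/def2-TZVP//B3LYP-D3(BJ)/def2-SVP in the gas phase that comes to 42.4 kcal/mol.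

What is left to inspect is the far end. The items to check are again the two bonds at C2 and the energy that goes with them: at 100% of the stretch of the path in which the bonds change the electronic energy at B3LYP-D3(BJ)/def2-SVP in the gas phase is 16.6 kcal/mol above the complex of the two partners, with C9-C2 at 1.53 Å (bond order 0.90), C6-C2 at 1.71 Å (0.81).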